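`C/[N+:2]([CH2-:1])=[CH:8]/C#N.C1CC1[CH:3]=[CH2:5]>>C[N:2]1[CH2:1][CH2:5][C@@H:3](C2CC2)[C@@H:8]1C#N`

`C/[N+:2]([CH2-:1])=[CH:8]/C#N.C[Se][CH:3]=[CH2:5]>>C[Se][C@@H:3]1[C@@H:8](C#N)[N:2](C)[CH2:1][CH2:5]1`

The pair shown is made of two reactions of a single class: from left to right as drawn, a 1,3-dipolar cycloaddition of an azomethine ylide to an alkene each time.

The cyclopropyl member and the methylseleno member start from the same ylide. In it, N2 carries a methyl group, the methylene end C1 and a double bond to C8, and C8 carries the cyano group. N2 bears the formal positive charge and C1 the formal negative charge. The partner in each reaction is an alkene with a double bond between C3 and the terminal methylene carbon C5. The right-hand side of each reaction is a single molecule, a saturated five-membered ring of one nitrogen and four carbons. That ring runs from N2 through C1, C5, C3 and C8 back to N2. Two bonds form, C8-C3 and C1-C5. C3-C5 drops to a single bond, the double bond at N2 is a single bond on the right-hand side, and both formal charges are gone. The one group changed is the substituent on C3: a cyclopropyl group in the cyclopropyl member, and a methylseleno group, joined through selenium, in the methylseleno member. On the left-hand side this group stands on C3 as an alkene carbon, directly on an atom whose bonds change. On the right-hand side it stands on that same atom, now a ring carbon bonded to C8 and C5.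

A reaction energy is, for both members, the difference between the separate, relaxed molecules of the two sides, left-hand side subtracted from right-hand side; neither the kind of energy nor the level changes: each number is an electronic reaction energy at B3LYP-D3(BJ)/def2-SVP; lower means more negative or less positive, and a lower member is named only where the two differ by more than 1.0 kcal/mol; in the solvent model no structure is relaxed again: reactants and products stand as optimised in the gas phase.

For the reaction energy in the gas phase the calculation returns -57.1 kcal/mol for the cyclopropyl member and -55.9 kcal/mol for the methylseleno member: the cyclopropyl member is lower in reaction energy by 1.2 kcal/mol.

The reaction energies in a conductor-like polarizable continuum model of acetonitrile are -51.4 kcal/mol (the cyclopropyl member) and -50.8 kcal/mol (the methylseleno member); the two differ by 0.6 kcal/mol: too close to call.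

The difference, the methylseleno member's reaction energy less the cyclopropyl member's, is itself a reaction energy: that of a formal exchange, the methylseleno member's reaction run forwards and the cyclopropyl member's run backwards.

As the medium changes, the cyclopropyl member's reaction energy shifts by +5.7 kcal/mol, the methylseleno member's by +5.1 kcal/mol; that takes the difference from +1.2 kcal/mol to +0.6 kcal/mol: a change of 0.6 kcal/mol.

The count for this class covers 381 pairs built from 354 reactions: the median sizes are 4.3 kcal/mol for the shift of a reaction energy and 0.5 kcal/mol for the change of a difference; in eight pairs out of ten the change stays at 1.0 kcal/mol or less; ranking is possible in the gas phase for 298 pairs: in the conductor-like model of acetonitrile the ranking comes out the same in 280, opposite in none, too close to call in 18; that count includes this pair.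

For a pair of the class that was not counted, the difference in the conductor-like model of acetonitrile can be put equal to the one in the gas phase, a rule that is off by 1.0 kcal/mol or less eight times out of ten; the ranking is kept in 280 of 298 ranked pairs; the 0.5 kcal/mol of a difference compares with 4.3 kcal/mol for a reaction energy on its own: at least double; the accuracy of the continuum model is not what these counts test.

For this pair the rule is off by 0.6 kcal/mol, a miss within the 1.0 kcal/mol that covers eight pairs in ten; the cyclopropyl member lies lower in the gas phase, while in the conductor-like model of acetonitrile no lower member can be named.

How often such an estimate holds was counted on some computed cases of the class; for further cases it may hold less often.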